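Which groups sit on the reacting atoms of `C[C:4](=O)[O:8]/[CH:1]=[N:3]/c1cccc(C#N)c1>>C[C:4](=O)[N:3](c1cccc(C#N)c1)[CH:1]=[O:8]`?

The step drawn here, read from left to right, is a Mumm rearrangement.

What is the molecule on the left? It is an open chain in which the acetyl carbon C4 is bonded to O8, O8 is bonded to the carbon C1, and C1 is double-bonded to N3. N3 also carries a benzene ring, and that ring has a cyano group meta to N3. The double bond C1-N3 is drawn with O8 and the ring on opposite sides.

What is the molecule on the right? It is again a single molecule, an imide. N3 is bonded to the acetyl carbon C4, to the ring and to C1, and C1 is now a formyl carbon with a double bond to O8.

Which bonds differ between the two sides? N3-C4 is the new bond, and O8-C4 is gone. C1-O8 rises to a double bond, and C1-N3 drops to a single bond.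

How far apart are the two atoms that share C4 between them? O8 and N3 are both bonded to C1 on each side of the arrow, so one atom separates them. The acetyl group stands on O8 in one structure and on N3 in the other.

What does the step come to in energy?

The class is one in which one molecule becomes another; energies, geometries and harmonic frequencies alike come from B3LYP-D3(BJ)/def2-SVP, gas phase; a reaction energy here is the product side's energy less the reactant side's, taken between the reactant and the product, each at its lowest located minimum.

The electronic reaction energy of this step, -16.3 kcal/mol, becomes -15.7 kcal/mol with zero-point energy: the correction amounts to +0.6 kcal/mol.

The correction is a change in zero-point energy, the energy that every vibration keeps even at absolute zero: as many molecules leave as entered, and what changes is how stiff the vibrations are.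

Over 14,077 computed steps of every class in which one molecule becomes another (up to 26 non-hydrogen atoms), the corrections centre on a median of 0.0 kcal/mol, with four in five between -0.9 kcal/mol and +1.8 kcal/mol; a step of an unknown class can go by its electronic reaction energy alone, give or take 1.8 kcal/mol.

+0.9 kcal/mol is the median correction of 147 counted steps of this one class; four in five of them lie from +0.4 kcal/mol to +1.1 kcal/mol; this step lies inside that range.

The reaction energy with zero-point energy of a further step of this class is estimated by its electronic reaction energy plus 0.9 kcal/mol, the margin being 0.5 kcal/mol, as far as that range reaches from the median; what the margin covers is the correction's spread, not the error of a reaction energy.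

Worked on this step, the rule by the count of molecules keeps -16.3 kcal/mol; computed: -15.7 kcal/mol; 0.6 kcal/mol apart, inside the count's margin of 1.8 kcal/mol.

The class's rule on this step: -16.3 kcal/mol plus 0.9 kcal/mol gives -15.4 kcal/mol, 0.3 kcal/mol from the computed -15.7 kcal/mol, inside the class's margin of 0.5 kcal/mol; on this step the class's rule is the closer of the two.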